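A: Start with the drawing. The reactant `[H]/N=[C:6]1\[O:4][CH2:9][CH2:5]1` is a ring of four atoms: O4, C9, C5 and C6. C6 carries an exocyclic imine nitrogen with one hydrogen on it. C9 and C5 are plain methylene groups, and O4 sits between C6 and C9.

B: And the products?

A: Formaldehyde `[O:4]=[CH2:9]` and the cumulated fragment `N=[C:6]=[CH2:5]`. Two ring bonds go. C5-C9 breaks, and C6-O4 breaks. The other two ring bonds stay. C9-O4 rises to a double bond, and C6-C5 rises to a double bond. No new bond is made, so the ring simply splits across.

B: What would one expect from the structures alone?

A: A forecaster who saw only the drawings reasoned that the two breaking bonds differ in character. It thought that stretching C6-O4 would let the oxygen take electron density while the nitrogen lone pair feeds into C6. The forecaster held that C5-C9 joins two plain methylene carbons and would have no such polar outlet. C6-O4 was therefore expected to change before C5-C9.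

B: And the height of the climb?

A: The forecaster argued that the ring and the exocyclic imine should make the splitting cheaper than it would otherwise be. It reasoned that two strong bonds would still have to go with only limited compensation at the saddle. The forecaster judged that the transition state should be central. It also expected one continuous stage through a single saddle.

B: Then set the conventions and walk the path.

A: On bookkeeping, charges are IAO charges and bond orders are Wiberg bond orders in the IAO basis. For the energies, what follows is electronic energy at B3LYP-D3(BJ)/def2-SVP in the gas phase wherever nothing else is named, with each barrier counted from the minimum at the reactant end of the path.

B: Where do the two breaking bonds stand in the opening part of the stretch?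

A: The calculation gives a point to look at there: at 26% of the stretch of the path in which the bonds change the electronic energy at B3LYP-D3(BJ)/def2-SVP in the gas phase is 35.3 kcal/mol above the minimum at the reactant end of the path, with C5-C9 at 1.63 Å (bond order 0.94), C6-O4 at 1.81 Å (0.68).

B: How high is the top?

A: The calculation gives a barrier of 63.7 kcal/mol in electronic energy above the minimum at the reactant end of the path at B3LYP-D3(BJ)/def2-SVP in the gas phase. On the same geometry it gives a barrier of 66.0 kcal/mol in electronic energy above the minimum at the reactant end of the path at ωB97M-V/def2-TZVP//B3LYP-D3(BJ)/def2-SVP in the gas phase.

B: Against the guessed height?

A: Plainly, the blind forecast of 38.0 kcal/mol for the barrier in electronic energy above the minimum at the reactant end of the path at B3LYP-D3(BJ)/def2-SVP in the gas phase came out 25.7 kcal/mol too low.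

B: Where on the stretch does that top sit?

A: By the calculation, the transition state lies at 59% of the stretch of the path in which the bonds change. On its position, the blind forecast that the transition state would be central does not hold: judged by how far the bond changes have come, the transition state is late.

B: How do the two bonds compare at the saddle?

A: There, C6-O4 is further along than C5-C9 at the transition state. Along the path, C6-O4 reaches half of its change at 40% of the stretch of the path in which the bonds change, and C5-C9 reaches half of its change at 59% of that stretch.

B: What of the sequence that was guessed?

A: On the sequence, the blind forecast that C6-O4 would change before C5-C9 along the path has the numbers leaning its way: they put C6-O4 ahead, though not by enough on every measure for a firm call.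

B: Is there any pause between the two breakings?

A: On the shape of the path, the forecast that the path would run in one stage holds: along the path the bonds change in one stage.

B: Finish at the product end. What are the two fragments like there?

A: At the end of the stretch the calculation places the two fragments like this: at 100% of the stretch of the path in which the bonds change the electronic energy at B3LYP-D3(BJ)/def2-SVP in the gas phase is 41.5 kcal/mol above the minimum at the reactant end of the path, with C5-C9 at 2.37 Å (bond order 0.10), C6-O4 at 2.54 Å (0.03).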